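The reaction `CO[C:7](=[CH2:6])[O:5][CH2:9][C:4](c1ccc([N+](=O)[O-])cc1)=[CH2:1]>>CO[C:7]([CH2:6][CH2:1][C:4](c1ccc([N+](=O)[O-])cc1)=[CH2:9])=[O:5]` starts from an ether in which O5 links two carbon fragments. On one side of O5 stands C7, which carries a methoxy group and a double bond to the methylene end C6. On the other side stands the methylene carbon C9, attached to C4, and C4 bears a para-nitrophenyl group and a double bond to the methylene end C1. The two ends C6 and C1 are the atoms that become joined: C6-C1 forms and O5-C9 breaks. In the drawn product, C7-O5 rises to a double bond, the carbonyl of a methyl ester, and C9-C4 rises to a double bond, while C6-C7 and C4-C1 each drop to a single bond. The nitrophenyl group stays on C4, and the methoxy group stays on C7. The step drawn here, read from left to right, is a Claisen-type [3,3]-sigmatropic rearrangement of an allyl vinyl or allyl aryl ether, sulfide or amine.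

At the saddle point the reacting atoms form a ring of six atoms, and its shape is a boat. This saddle point and the minima on both sides were optimised at B3LYP-D3(BJ)/def2-SVP, and every other level is a single point on those geometries. How high is the barrier at the level of the geometry? What do the other two levels give for this step? How far do their values lie from the one at the geometry's own level?

Unless something else is named, barriers are counted from the reactant at its lowest located minimum and given in electronic energy, in the gas phase, at B3LYP-D3(BJ)/def2-SVP. The calculation gives a 20.5 kcal/mol barrier above the reactant at its lowest located minimum, in electronic energy at B3LYP-D3(BJ)/def2-SVP in the gas phase. The next level in the set yields a 21.4 kcal/mol barrier above the reactant at its lowest located minimum, in electronic energy at PBE0-D3(BJ)/def2-SVP//B3LYP-D3(BJ)/def2-SVP in the gas phase. The last single point returns a 26.5 kcal/mol barrier above the reactant at its lowest located minimum, in electronic energy at ωB97M-V/def2-TZVP//B3LYP-D3(BJ)/def2-SVP in the gas phase.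

Now the energy of the whole step, from the ether to the ester. The geometry's own level places it at a reaction energy of -36.7 kcal/mol between the reactant and the product, each at its lowest located minimum, in electronic energy at B3LYP-D3(BJ)/def2-SVP in the gas phase. Next comes a reaction energy of -37.7 kcal/mol between the reactant and the product, each at its lowest located minimum, in electronic energy at PBE0-D3(BJ)/def2-SVP//B3LYP-D3(BJ)/def2-SVP in the gas phase. The last single point yields a reaction energy of -37.2 kcal/mol between the reactant and the product, each at its lowest located minimum, in electronic energy at ωB97M-V/def2-TZVP//B3LYP-D3(BJ)/def2-SVP in the gas phase.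

That leaves the gap between the barriers for this one saddle point. From B3LYP-D3(BJ)/def2-SVP to PBE0-D3(BJ)/def2-SVP//B3LYP-D3(BJ)/def2-SVP the barrier, counted from the reactant at its lowest located minimum, moves by 0.9 kcal/mol: the two values count as about the same; both barriers are in electronic energy in the gas phase. For the last level in the set, from B3LYP-D3(BJ)/def2-SVP to ωB97M-V/def2-TZVP//B3LYP-D3(BJ)/def2-SVP the barrier, counted from the reactant at its lowest located minimum, rises by 6.0 kcal/mol; both barriers are in electronic energy in the gas phase.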